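Let us start with what is on the board. One partner is `C/[N+:4]([CH2-:1])=[CH:5]/c1ccccc1`: N4 carries a methyl group, C1 is a methylene end and C5 holds a phenyl group. The other partner is the alkyne `C[C:6]#[CH:8]`, with a methyl group on C6 and a hydrogen on C8. The chloro member uses `Cl[C:6]#[CH:8]` in its place, and there chlorine sits on C6. We write out the methyl member in full: `C/[N+:4]([CH2-:1])=[CH:5]/c1ccccc1.C[C:6]#[CH:8]>>C[N:4]1[CH2:1][CH:8]=[C:6](C)[C@H:5]1c1ccccc1`.

Reading across the arrow, C5-C6 and C1-C8 form. C5-N4, drawn double, drops to a single bond, and C6-C8, drawn triple, appears as a double bond in the product. The product holds a ring of five atoms. The one difference between our two members is the group on C6, an atom that gains a bond in this step. C8, the other alkyne carbon, stands right beside it.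

That leaves us with some open questions. What does the swap of methyl for chlorine do to the barrier? Does it touch C5-C6, the bond at the carbon bearing the group? Does it reach C1-C8, one atom away? And how evenly do the two new bonds come in?

We fix the convention for our energies now: the setting, unless another is named: electronic energy, ωB97M-V/def2-TZVP//B3LYP-D3(BJ)/def2-SVP, the gas phase, with a barrier measured from the separated molecules. Going through the pair, from the chloro member to the methyl member the barrier in electronic energy above the separated molecules at ωB97M-V/def2-TZVP//B3LYP-D3(BJ)/def2-SVP in the gas phase goes up by 2.7 kcal/mol, from 1.1 kcal/mol to 3.8 kcal/mol.

Now we look at each transition state, and we need one more convention: bond orders are Wiberg bond orders in the IAO basis, at B3LYP-D3(BJ)/def2-SVP. Where on the path do these saddle points stand? The transition state is early in both members.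

We begin at C6, where the group stands. How far has C5-C6 come, and how far have the two forming bonds come on average? The two members are about the same in the mean share of their change in bond order that the two forming bonds have made and the share of its change in bond order that C5-C6 has made, all at the transition state.

Our eyes move to C8, the neighbour of the carbon we changed. How far has C1-C8 come? The share of its change in bond order that C1-C8 has made at the transition state of the methyl member, 26%, is larger than that at the transition state of the chloro member, 18%. Inside the chloro member, C1-C8 and C5-C6 are about equally far along at the transition state of the chloro member.

How evenly do the two bonds change in each case? The synchronicity at the transition state of the methyl member, 0.81, is smaller than that at the transition state of the chloro member, 0.93.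

Where does the step end? The reaction energy in electronic energy between the separate, relaxed molecules of the two sides at ωB97M-V/def2-TZVP//B3LYP-D3(BJ)/def2-SVP in the gas phase for the chloro member, -93.5 kcal/mol, is lower than that for the methyl member, -85.3 kcal/mol.

We close with the barriers at the level of the geometries, where the barrier in electronic energy above the separated molecules at B3LYP-D3(BJ)/def2-SVP in the gas phase for the methyl member, 1.1 kcal/mol, is higher than that for the chloro member, -1.2 kcal/mol.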